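Notes to self on one fork. Every path starts from the same two molecules: the dipole `C=C/[CH:1]=[N+:5](/C)[O-:2]` and the alkene `CS(=O)(=O)[C:9](C)=[CH2:7]`. In the dipole, C1 is double-bonded to N5 and carries a vinyl group. N5 carries a methyl group and the positive formal charge, and O2 holds the negative one. In the alkene, C9 bears a methyl group and the methylsulfonyl group, and C7 is the methylene end. One of the four paths as drawn: `C=C/[CH:1]=[N+:5](/C)[O-:2].CS(=O)(=O)[C:9](C)=[CH2:7]>>C=C[C@H:1]1[N:5](C)[O:2][CH2:7][C@:9]1(C)S(C)(=O)=O`. Each path joins the two ends of the dipole, C1 and O2, to the two alkene carbons, and a ring of five atoms closes.

Two things differ. One is the pairing. In the endo substituted carbon at carbon path and the exo substituted carbon at carbon path, C1-C9 and O2-C7 form, giving `C=C[C@H:1]1[N:5](C)[O:2][CH2:7][C@:9]1(C)S(C)(=O)=O` and `C=C[C@@H:1]1[N:5](C)[O:2][CH2:7][C@:9]1(C)S(C)(=O)=O` in that order. In the exo substituted carbon at oxygen path and the endo substituted carbon at oxygen path, C1-C7 and O2-C9 form, giving `C=C[C@@H:1]1[CH2:7][C@:9](C)(S(C)(=O)=O)[O:2][N:5]1C` and `C=C[C@@H:1]1[CH2:7][C@@:9](C)(S(C)(=O)=O)[O:2][N:5]1C` in that order. So the ring has C9 next to C1 in one pairing and C9 next to O2 in the other. The second difference is the shape label of the transition state, endo or exo, and each pairing has one of each. On all four paths C1-N5 drops to a single bond, and C7-C9 drops to a single bond as well.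

Open questions to keep in view. How far has each new bond come at the transition state? Do the two new bonds of a path keep the same pace, and is that pace the same across the four? How high is each barrier from the shared start? What do the reaction energies and the charges do alongside those barriers?

The bond orders are of Wiberg's kind, in the IAO basis and the charges are IAO charges, at B3LYP-D3(BJ)/def2-SVP. Taking the paths one at a time, C1-C9 has covered 32% of the way to its product bond order at the transition state of the endo substituted carbon at carbon path, and O2-C7 has covered 59% of the way to its product bond order. Switching the pairing, C1-C7 has covered 46% of the way to its product bond order at the transition state of the exo substituted carbon at oxygen path, and O2-C9 has covered 38% of the way to its product bond order. Going back to the pairing of C1 with C9, C1-C9 has covered 38% of the way to its product bond order at the transition state of the exo substituted carbon at carbon path, and O2-C7 has covered 54% of the way to its product bond order. For the remaining path, C1-C7 has covered 47% of the way to its product bond order at the transition state of the endo substituted carbon at oxygen path, and O2-C9 has covered 37% of the way to its product bond order. Where does each transition state stand on its path? The transition state is central in all four paths.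

Now the heights from the common start. Here the level is ωB97M-V/def2-TZVP//B3LYP-D3(BJ)/def2-SVP in the gas phase, energies are told in electronic energy and a barrier is measured from the separated molecules, save where something else is named. In rising order of the barrier in electronic energy above the separated molecules at ωB97M-V/def2-TZVP//B3LYP-D3(BJ)/def2-SVP in the gas phase: the endo substituted carbon at carbon path, 7.7 kcal/mol; the endo substituted carbon at oxygen path, 9.2 kcal/mol; the exo substituted carbon at oxygen path, 11.6 kcal/mol; the exo substituted carbon at carbon path, 14.5 kcal/mol. Only some of the levels tried name the same path in this place, and the verdict that comes next stands at ωB97M-V/def2-TZVP. The endo substituted carbon at carbon path is favoured over the endo substituted carbon at oxygen path, of the paths computed, and the barrier in electronic energy above the separated molecules at ωB97M-V/def2-TZVP//B3LYP-D3(BJ)/def2-SVP in the gas phase of the endo substituted carbon at carbon path lies 1.5 kcal/mol below that of the endo substituted carbon at oxygen path. Across all four, the calculation has a range of 6.8 kcal/mol between the lowest and the highest value of the barrier in electronic energy above the separated molecules at ωB97M-V/def2-TZVP//B3LYP-D3(BJ)/def2-SVP in the gas phase in the series.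

Next, the transition states themselves. Which new bond has come further on the endo substituted carbon at carbon path? At the transition state of the endo substituted carbon at carbon path, O2-C7 is further along than C1-C9.

On to the reaction energies. In rising order of the reaction energy in electronic energy between the separate, relaxed molecules of the two sides at ωB97M-V/def2-TZVP//B3LYP-D3(BJ)/def2-SVP in the gas phase: the endo substituted carbon at oxygen path, -34.2 kcal/mol, and the exo substituted carbon at oxygen path, -33.8 kcal/mol, about the same; the endo substituted carbon at carbon path, -30.9 kcal/mol; the exo substituted carbon at carbon path, -28.9 kcal/mol. Does the reaction energy go along with the barrier here? Among the four paths, in three of the five pairs that differ in both, the lower barrier in electronic energy above the separated molecules at ωB97M-V/def2-TZVP//B3LYP-D3(BJ)/def2-SVP in the gas phase goes with the lower reaction energy between the separate, relaxed molecules of the two sides, in the other two with the higher: the two do not go one way together; in one further pair the barrier differs though the reaction energy does not.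

Now O2 at the transition state. In rising order of the charge on O2 at the transition state: the endo substituted carbon at oxygen path, -0.43 e, and the exo substituted carbon at oxygen path, -0.43 e, about the same; the exo substituted carbon at carbon path, -0.38 e, and the endo substituted carbon at carbon path, -0.37 e, about the same. Does the charge on O2 go along with the barrier here? Among the four paths, in two of the four pairs that differ in both, the lower barrier in electronic energy above the separated molecules at ωB97M-V/def2-TZVP//B3LYP-D3(BJ)/def2-SVP in the gas phase goes with the more negative charge on O2 at the transition state, in the other two with the less negative: the two do not go one way together; in two further pairs the barrier differs though that charge does not.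

Now the alkene carbons, at the same point of the path. These carry -0.32 e on C9 at the transition state of the endo substituted carbon at carbon path, with -0.14 e on C7. The pairing at oxygen shows -0.31 e on C7 at the transition state of the endo substituted carbon at oxygen path, with -0.13 e on C9.

Last, for the two paths of the verdict, the calculation also has a 1.8 kcal/mol barrier in electronic energy above the separated molecules at B3LYP-D3(BJ)/def2-SVP in the gas phase on the endo substituted carbon at carbon path. Beside it stands a 2.5 kcal/mol barrier in electronic energy above the separated molecules at B3LYP-D3(BJ)/def2-SVP in the gas phase on the endo substituted carbon at oxygen path.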